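Start with what hangs on the reacting atoms in the drawing: `C[C@H:5](C(F)(F)F)[CH2:6][O:1][CH:7]=[O:2]>>C[C:5](C(F)(F)F)=[CH2:6].[O:1]=[CH:7][OH:2]`. C5 carries a methyl group, a trifluoromethyl group and the hydrogen H5, besides its bond to C6. Next to it, C6 is a methylene carbon, joined to C5 on one side and to the ester oxygen O1 on the other. O1 links C6 to C7, and C7 is a formyl carbon, with one hydrogen of its own and the carbonyl oxygen O2. The step drawn here, read from left to right, is an ester pyrolysis (syn elimination of an acid from a carboxylic or carbonic ester).

The starting material `C[C@@H:5]([CH2:6][O:1][CH:7]=[O:2])C(F)(F)F` is a formate ester, an open chain with a stereocentre at C5. Two molecules come out of it: the alkene `[CH2:6]=[C:5](C)C(F)(F)F` and formic acid `O=CO`. In the alkene, C5 still bears the methyl and trifluoromethyl groups, but the stereocentre is gone, and C6 has become a methylene end.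

Now follow the atoms. H5 moves from C5 to O2: the H5-C5 bond breaks and the H5-O2 bond forms. C6-O1 breaks as well, and that is the bond tying the chain to the formyl unit. So two bonds break and one forms. Three further bonds change their order. C5-C6 rises to a double bond, which makes up for what C5 and C6 each give away. O1-C7 rises to a double bond, and C7-O2 drops to a single bond.

The formyl unit keeps all its atoms, C7 with its hydrogen and both oxygens, but its two oxygens swap roles. O1, the ester oxygen of the reactant, is the carbonyl oxygen of the acid, and O2, the carbonyl oxygen of the reactant, is the oxygen that holds H5 in the acid. The methyl and trifluoromethyl groups stay on C5 from start to finish, and their own bonds are absent from the list of changes. At the saddle point the reacting atoms form a ring of six atoms: H5, C5, C6, O1, C7 and O2. One molecule goes in and two come out.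

At B3LYP-D3(BJ)/def2-SVP in the gas phase: electronic energies, counted from the minimum at the reactant end of the path; a bond's progress is the share made of its change in Wiberg bond order between the path's two ends. This step's barrier is 48.4 kcal/mol and its reaction energy +12.5 kcal/mol. The saddle point has H5-O2 at 1.24 Å (bond order 0.42), H5-C5 at 1.38 Å (bond order 0.39) and C6-O1 at 1.92 Å (bond order 0.43). The 208 steps of its class, computed alike, have a median of 53% for how far the three forming and breaking bonds have come at the saddle point, and eight of ten lie between 50% and 55%; here it is 55% on the mean: this step lies at the upper edge of that span, within a point of its end. These steps split at their median reaction energy, +8.8 kcal/mol: the less uphill half has its saddle points at a median of 52%, the other half at 53%: within a point of each other: in this class the two halves do not part; this step is of the more uphill half. Three classes, computed alike and ordered by their median reaction energies, each with that median and, behind it, the median of how far the bonds have come at its saddle points: a gas-phase insertion of a singlet carbene into the O-H bond of a single alcohol molecule, 84 steps: -62.1 kcal/mol, 50%; a 1,3-dipolar cycloaddition of a nitrone to a nitrile, 57 steps: -16.6 kcal/mol, 40%; this step's class, 208 steps: +8.8 kcal/mol, 53%. In this step's class the bonds have come within 3 points of the class's median in eight of ten or more of the steps: so much to allow for on a next step of the class.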